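`COC(=O)[C:4](C#N)=[N+:6]=[N-:5].C[C:8]#[C:7]C#N`

The bonds in this step change inside a ring of five reacting atoms at the saddle point, C4, N6, N5, C8 and C7, and the reaction as drawn is `COC(=O)[C:4](C#N)=[N+:6]=[N-:5].C[C:8]#[C:7]C#N>>COC(=O)[C@@:4]1(C#N)[N:6]=[N:5][C:8](C)=[C:7]1C#N`. The step drawn here, read from left to right, is a 1,3-dipolar cycloaddition of a diazo compound to an alkyne.

Take the two molecules in turn, the way I read any pair of starting materials. The left-hand one is the diazo compound. Its carbon, C4, carries a methyl ester group and a cyano group, and it is drawn doubly bonded to N6. N6 holds a formal plus charge and is doubly bonded in turn to N5, the end nitrogen, which holds a formal minus charge. The right-hand one is the alkyne. C7 and C8 are joined by a triple bond; C8 carries a methyl group and C7 carries a cyano group.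

Each partner therefore offers two different reacting ends, and the drawing pairs them in one particular way. C4, the carbon with the ester group and the cyano group, meets C7, the alkyne carbon with the cyano group. N5 meets C8, the alkyne carbon with the methyl group.

Now the bond changes. Two new bonds appear in the same step: C4-C7 forms and N5-C8 forms. C4-N6 drops to a single bond. C7-C8 drops to a double bond. N6-N5 is drawn as a double bond on both sides of the arrow.

The product is a ring of five atoms holding two neighbouring nitrogens, and the formal charges of the diazo compound are gone from the drawing. Every atom of both starting molecules is still there, since this is a plain joining of two molecules into one. The ester group, both cyano groups and the methyl group come through as drawn, each on the carbon that carried it. C4 now has four different neighbours: the ester carbon, the cyano carbon, N6 and C7. It is drawn as a stereocentre. C7 and C8 are the two carbons of the ring double bond, with the cyano group on C7 right beside C4 and the methyl group on C8 right beside N5.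

A bond's progress is the share made of its change in Wiberg bond order from end to end of the path; the energies, electronic, in the gas phase, at B3LYP-D3(BJ)/def2-SVP, count from the complex of the two partners. 25.3 kcal/mol up to the saddle point, -27.7 kcal/mol from end to end of the path. At the saddle point C4-C7 measures 2.30 Å (bond order 0.26) and N5-C8 measures 2.08 Å (bond order 0.36). 30%: so far, on the mean, the two forming bonds have come at the saddle point; over 233 steps of the class, computed alike, the median is 27%, and the middle eight tenths run from 23% to 30%: this step lies at the upper edge of that span, within a point of its end. Up to a reaction energy of -44.0 kcal/mol, their median, these steps make up the more downhill half, with saddle points at a median of 25%; the other half at 28%: in this class the bonds have come less far at the saddle points of the more downhill steps; this step is of the less downhill half. Its class beside two others computed alike, in the order of their median reaction energies; each gives that median and the median of how far the bonds have come at the saddle points: this step's class, 233 steps: -44.0 kcal/mol, 27%; a 4 pi electrocyclic ring closure of a pentadienyl cation, 43 steps: -19.5 kcal/mol, 29%; a loss of carbon dioxide from a 1,3,4-oxathiazol-2-one to a nitrile sulfide, 44 steps: +8.6 kcal/mol, 62%. A next step of this step's class has 4 points to allow for around the class's median: eight of ten or more of its steps keep within that; less far the more downhill that next step is.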